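Let us put the reactant on the board, `[H]/N=[C:3](\[NH2:5])[CH2:1][C:8](C)=O`, and read what is attached to what. C3 is the amidine carbon: it carries an imine nitrogen by a double bond, the amino nitrogen N5 by a single bond, and the methylene carbon C1. C1 in turn is joined to C8, the carbon of a ketone that also bears a methyl group and a doubly bonded oxygen. On the product side we have `N=[C:3]=[CH2:1]` and `C[C:8](=O)[NH2:5]`. Reading across, C8-N5 forms. C1-C8 breaks, and C3-N5 breaks as well. C1-C3, drawn single in the reactant, rises to a double bond in the cumulated product. The reacting atoms N5, C3, C1 and C8 close a ring of four atoms at the transition state.

What would one say with only this on the board? The forecaster reasoned that N5 would attack C8 as a nucleophile on a carbonyl carbon, so that the new bond could run ahead of the two cleavages. It reasoned that C8 would then take on tetrahedral, alkoxide-like character, and that this should weaken the neighbouring bond to C1. The forecaster pictured a carbanion-like C1 supported by C3, so it expected C1-C8 to give way before C3-N5. The release of N5 from C3 was expected to come at the end, as the carbonyl at C8 should re-form. The forecaster concluded that the transition state would be central, and that the path would run in two stages, addition and then collapse. For the height, it argued that a four-centre exchange of two sigma bonds should be costly, though it expected the cost to stay below that of a homolysis.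

Now we walk the path from the reactant end. Two conventions before anything else: what follows is electronic energy at B3LYP-D3(BJ)/def2-SVP in the gas phase wherever nothing else is named, with each barrier counted from the minimum at the reactant end of the path, and the bond orders are of Wiberg's kind, in the IAO basis.

We stop on the way up and look at the three bonds of the four-membered ring around N5 and C8: at 26% of the stretch of the path in which the bonds change the electronic energy at B3LYP-D3(BJ)/def2-SVP in the gas phase is 51.6 kcal/mol above the minimum at the reactant end of the path, with C8-N5 at 1.91 Å (bond order 0.33), C1-C8 at 1.94 Å (0.68), C3-N5 at 1.45 Å (0.97).

Where is the top? The transition state comes at 48% of the stretch of the path in which the bonds change. The climb to it is a barrier in electronic energy above the minimum at the reactant end of the path at B3LYP-D3(BJ)/def2-SVP in the gas phase that comes to 65.0 kcal/mol. On the same geometries the calculation also gives a barrier in electronic energy above the minimum at the reactant end of the path at ωB97M-V/def2-TZVP//B3LYP-D3(BJ)/def2-SVP in the gas phase that comes to 67.2 kcal/mol. As to the height, the blind forecast of 50.0 kcal/mol for the barrier in electronic energy above the minimum at the reactant end of the path at B3LYP-D3(BJ)/def2-SVP in the gas phase came out 15.0 kcal/mol too low. On the location of the saddle point along the bond changes: the blind forecast that the transition state would be central holds: judged by how far the bond changes have come, the transition state is central.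

Which of the two cleavages moves when? We can mark where each bond crosses its midpoint: C1-C8 reaches half of its change at 37% of the stretch of the path in which the bonds change, whereas C3-N5 reaches half of its change at 74% of that stretch. The blind forecast that C1-C8 would change before C3-N5 along the path holds: along the path C3-N5 lags behind C1-C8. For the new bond to nitrogen, along the path C8-N5 changes before C3-N5.

What about the profile as a whole? The blind forecast that the path would run in two stages does not hold: the path runs in one stage.

Finally we go to the product end of the stretch and look once again at the same three distances, with the two fragments nearly apart: at 99% of the stretch of the path in which the bonds change the electronic energy at B3LYP-D3(BJ)/def2-SVP in the gas phase is 38.7 kcal/mol above the minimum at the reactant end of the path, with C8-N5 at 1.39 Å (bond order 1.14), C1-C8 at 2.91 Å (0.01), C3-N5 at 2.22 Å (0.12).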